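Given `C/[N+:2]([CH2-:5])=[CH:9]\C` and `CCC[C:1]#[C:4]C`, how do the two ways in which these molecules can join compare at their transition states?

Start with the groups on the reacting atoms. In the first molecule, N2 carries a methyl group and the formal positive charge. One neighbour of N2 is C5, a methylene end with the formal negative charge. The other neighbour is C9, which holds one hydrogen and a methyl group and is joined to N2 by a double bond. In the second molecule, C1 and C4 are joined by a triple bond; C1 carries a propyl group and C4 a methyl group. Each molecule thus has two different ends, and the ends can pair in two ways.

Path 2 joins C9 to C1 and C5 to C4, as drawn in `C/[N+:2]([CH2-:5])=[CH:9]\C.CCC[C:1]#[C:4]C>>CCC[C:1]1=[C:4](C)[CH2:5][N:2](C)[C@H:9]1C`. Path 1 joins C9 to C4 and C5 to C1, and it ends in `CCC[C:1]1=[C:4](C)[C@@H:9](C)[N:2](C)[CH2:5]1`. On either path two bonds form, C9-N2 drops to a single bond and C1-C4 drops to a double bond. The ring of each product has five atoms: C1, C4, C5, N2 and C9. The two products differ in which alkyne carbon is bonded to C9.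

The forecaster reasoned that the alkyl groups on C1 and C4 would donate weakly and about equally. It reasoned that neither alkyne end would be strongly polarized. The forecaster thought that the methyl group on C9 would give only a small bias. The forecaster argued that the propyl and methyl groups would differ only far from the forming bonds. The forecaster expected that the two barriers would come out about the same.

Now to the energies: unless something else is named, barriers are counted from the separated molecules and given in electronic energy, in the gas phase, at ωB97M-V/def2-TZVP//B3LYP-D3(BJ)/def2-SVP. The blind forecast that the two barriers would come out about the same holds: the barrier in electronic energy above the separated molecules at ωB97M-V/def2-TZVP//B3LYP-D3(BJ)/def2-SVP in the gas phase on path 2, 1.3 kcal/mol, and that on path 1, 1.4 kcal/mol, are about the same.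

What do the structures at these two barriers look like? On each path the reacting atoms form a ring of five atoms at the transition state. Two distances matter on each path, those of the bonds that are forming. Bond orders are Wiberg bond orders in the IAO basis, at B3LYP-D3(BJ)/def2-SVP.

Take path 2, in which C9 meets C1 and C5 meets C4. C9-C1 at the transition state of path 2, 2.56 Å, is longer than C5-C4, 2.51 Å. In bond order, C9-C1 has covered 18% of the way to its product bond order at the transition state of path 2, and C5-C4 has covered 19% of the way to its product bond order.

The same two questions apply to path 1, in which C9 meets C4 and C5 meets C1. C9-C4 at the transition state of path 1, 2.57 Å, is longer than C5-C1, 2.50 Å. In bond order, C9-C4 has covered 18% of the way to its product bond order at the transition state of path 1, and C5-C1 has covered 19% of the way to its product bond order.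

With both saddle points described, the two barriers can be set side by side: the barrier in electronic energy above the separated molecules at ωB97M-V/def2-TZVP//B3LYP-D3(BJ)/def2-SVP in the gas phase of path 1 and that of path 2 lie 0.1 kcal/mol apart, which counts as about the same. Path 2 and path 1 lie too close to name a winner.

What can be said of each transition state beyond its barrier? One question is the balance between the two new bonds. Here, at the transition state of path 2, C5-C4 and C9-C1 are about equally far along, and C5-C1 and C9-C4 are about equally far along at the transition state of path 1. Another question is where along the path the saddle points stand. The transition state is early in both paths.

The two products are different compounds, and their energies are the next thing to ask about. The reaction energy in electronic energy between the separate, relaxed molecules of the two sides at ωB97M-V/def2-TZVP//B3LYP-D3(BJ)/def2-SVP in the gas phase on path 2, -89.7 kcal/mol, and that on path 1, -90.0 kcal/mol, are about the same.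

One further pair of barriers remains. The barrier in electronic energy above the separated molecules at B3LYP-D3(BJ)/def2-SVP in the gas phase on path 2, -0.8 kcal/mol, and that on path 1, -0.8 kcal/mol, are about the same.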